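The reactant `O=C1O[CH2:6][CH2:2][NH:4]1` is a ring of five atoms. C6 is a methylene carbon bonded to the ring oxygen and to C2. C2 is a methylene carbon too, bonded to C6 and to the nitrogen N4, and H2 is one of the hydrogens on C2. N4 carries a hydrogen of its own and is tied to the carbonyl carbon, which in turn holds the ring oxygen.

The product `O=C(O[CH3:6])[NH+:4]=[CH-:2]` is an open chain. The bond C2-C6 breaks, so the ring opens. The bond C2-H2 breaks and the bond C6-H2 forms, so C6 ends as a methyl group on the ester oxygen. C2 is left with one hydrogen and a formal negative charge, next to N4 with a formal positive charge, and N4-C2 rises to a double bond.

The three reacting atoms C2, C6 and H2 make a ring of three atoms at the transition state. What is open, then? Where on the path does the transition state lie, how high is it, and does the path have one stage or several? To follow the bonds a measure is needed: the bond orders are of Wiberg's kind, in the IAO basis and the charges are IAO charges.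

As to the energies, barriers are counted from the minimum at the reactant end of the path; unless something else is named they are given in electronic energy, in the gas phase, at B3LYP-D3(BJ)/def2-SVP.

Where do the three atoms stand on the reactant side of the summit? The thing to look at is the position of H2 between its two carbons, and the distance between these carbons. The calculation gives this much: at 27% of the stretch of the path in which the bonds change the electronic energy at B3LYP-D3(BJ)/def2-SVP in the gas phase is 82.6 kcal/mol above the minimum at the reactant end of the path, with C6-H2 at 1.64 Å (bond order 0.14), C2-H2 at 1.14 Å (0.80), C2-C6 at 2.14 Å (0.70).

Where is the summit itself? According to the calculation, the transition state comes at 43% of the stretch of the path in which the bonds change, and judged by how far the bond changes have come, the transition state is central.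

How high is it? The calculation gives a barrier of 91.2 kcal/mol in electronic energy above the minimum at the reactant end of the path at B3LYP-D3(BJ)/def2-SVP in the gas phase. With the second functional on the same geometry it gives a barrier of 93.6 kcal/mol in electronic energy above the minimum at the reactant end of the path at ωB97M-V/def2-TZVP//B3LYP-D3(BJ)/def2-SVP in the gas phase.

How does each of the three bonds run through its change? For the hydrogen, C6-H2 reaches half of its change at 44% of the stretch of the path in which the bonds change, and C2-H2 reaches half of its change at 44% of that stretch. For the ring bond, C2-C6 reaches half of its change at 39% of that stretch.

Is there a pause anywhere between the two ends? By the calculation, the path runs in one stage.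

What remains is the product side. There the questions are how close H2 has come to C6, what is left between H2 and C2, how wide the gap between the two carbons has become, and what energy the open chain has. The calculation finds that at 96% of the stretch of the path in which the bonds change the electronic energy at B3LYP-D3(BJ)/def2-SVP in the gas phase is 78.1 kcal/mol above the minimum at the reactant end of the path, with C6-H2 at 1.11 Å (bond order 0.89), C2-H2 at 1.91 Å (0.07), C2-C6 at 2.60 Å (0.05).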